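The bonds to make and break stand in the drawing: `[BH3-:8][NH3+:4].Cc1cccc(/[CH:1]=[N:5]/C)c1>>[BH2:8][NH2:4].Cc1cccc([CH2:1][NH:5]C)c1`. As drawn, from left to right, this step is a transfer of two hydrogens from an amine borane to an imine. The two bonds to make are H8-C1 and H4-N5, and the two to break are B8-H8 and H4-N4. On the left stands the amine borane `[BH3-:8][NH3+:4]`: boron B8 and nitrogen N4 are joined, each with three hydrogens, and the drawing puts a formal negative charge on B8 and a formal positive charge on N4. H8 is one of the three on B8, and H4 is one of the three on N4. The other partner is the imine `C/[N:5]=[CH:1]/c1cccc(C)c1`. Its C1 carries one hydrogen and a benzene ring, N5 carries a methyl group, and a double bond joins C1 and N5. The ring has a second substituent, a methyl group, meta to C1. H8 passes from B8 to C1, and H4 passes from N4 to N5. C1-N5 drops to a single bond. On the right, `C[NH:5][CH2:1]c1cccc(C)c1` is an amine: C1 now holds two hydrogens, and N5 holds the former H4, its methyl group and C1. The other product, `[BH2:8][NH2:4]`, has two hydrogens on B8 and two on N4, and both atoms are drawn neutral. Every barrier here is an electronic energy at B3LYP-D3(BJ)/def2-SVP; every barrier is taken from the separated molecules; every structure stays as optimised in the gas phase; a solvent model changes the energy alone. In the gas phase this step's barrier is 6.8 kcal/mol; in a conductor-like polarizable continuum model of toluene it is 12.1 kcal/mol: the change of medium shifts the barrier by +5.3 kcal/mol. In the class as counted, 117 steps, the median shift of the barrier is +5.2 kcal/mol; eight of ten lie between +3.7 kcal/mol and +6.1 kcal/mol; this step, itself counted, lies within that span. With a further step of the class in view, the estimate of the barrier in the conductor-like model of toluene is the value in the gas phase plus 5.2 kcal/mol; the margin on that is 1.5 kcal/mol, the farthest that the span runs from its median; such a margin leaves the continuum model's own error aside. This step's barrier by the rule is 6.8 kcal/mol plus 5.2 kcal/mol, which is 12.0 kcal/mol; computed in the conductor-like model of toluene, the barrier is 12.1 kcal/mol, a distance of 0.1 kcal/mol, inside the margin; had nothing been added, 5.3 kcal/mol would lie between the two. On the same geometries the more reliable ωB97M-V/def2-TZVP gives this step a gas-phase barrier of 13.8 kcal/mol.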